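`O=[C:6]1[CH:5]=[C:3](Br)[C@@H:4]1F`

I start with what sits on the ring. The starting material has four carbons in its ring, with a ketone carbonyl, one ring double bond and two halogens. The carbonyl carbon is C6. Next to it on one side is C5, which carries a hydrogen. On its other side is C4, a stereocentre carrying a hydrogen and the fluorine. C3 stands between C4 and C5, carries the bromine and shares the ring double bond with C5.

Here is the step as drawn: `O=[C:6]1[CH:5]=[C:3](Br)[C@@H:4]1F>>O=[C:6]=[CH:5]/[C:3](Br)=[CH:4]/F`.

The step drawn here, read from left to right, is an electrocyclic ring opening of a cyclobutenone to a vinylketene.

Nothing leaves and nothing comes in: the same atoms appear on both sides. Reading the drawing from left to right, C6-C4 breaks and the ring opens. C6-C5 rises to a double bond. C3-C4 rises to a double bond as well, with the bromine still on C3 and the fluorine still on C4. C5-C3 drops to a single bond. The product has no ring. C6 now ends a chain, doubly bonded both to its oxygen and to C5, and C4 stands at the other end of that chain. As drawn, C4 is no longer a stereocentre.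

So one bond breaks and three bonds change order. That leaves plain questions for the calculation. Is there one climb on the way across, or more than one? Where does the top lie among the bond changes? How high is it? And does the open chain end up above or below the ring in energy?

To put energies on all this, I need to fix what they mean. Unless something else is named, an energy here is an electronic energy at B3LYP-D3(BJ)/def2-SVP in the gas phase, and a barrier is counted from the minimum at the reactant end of the path. For the bonds, by bond order is meant the Wiberg bond order in the IAO basis, by charge the IAO charge.

The shape of the path comes in plainly: the path runs in one stage. As for the top, the transition state comes at 55% of the stretch of the path in which the bonds change, and judged by how far the bond changes have come, the transition state is central.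

Now look at C6-C4, the bond that breaks. Which place on the path marks the midpoint of its change? C6-C4 reaches half of its change at 51% of the stretch of the path in which the bonds change.

What does that bond look like at the top? On the computed path, 55% into the stretch of the path in which the bonds change, the electronic energy at B3LYP-D3(BJ)/def2-SVP in the gas phase stands at 20.4 kcal/mol above the minimum at the reactant end of the path; C6-C4 is 2.10 Å long (bond order 0.40). The height of the climb comes out as a barrier of 20.4 kcal/mol in electronic energy above the minimum at the reactant end of the path at B3LYP-D3(BJ)/def2-SVP in the gas phase, and beside it stands a barrier of 24.6 kcal/mol in electronic energy above the minimum at the reactant end of the path at ωB97M-V/def2-TZVP//B3LYP-D3(BJ)/def2-SVP in the gas phase.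

The next place to look at C6-C4 is on the other side of the top. Along the computed path, 96% into the stretch of the path in which the bonds change, the electronic energy at B3LYP-D3(BJ)/def2-SVP in the gas phase stands at 8.3 kcal/mol above the minimum at the reactant end of the path; C6-C4 is 2.51 Å long (bond order 0.09).

In the calculation, at 96% of that stretch the path is not yet at its end: the energy there lies 11.6 kcal/mol above the minimum at the product end of the path. The calculation gives a -3.3 kcal/mol reaction energy in electronic energy between the minima at the two ends of the path at B3LYP-D3(BJ)/def2-SVP in the gas phase.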